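`C/[N:4]=[N+:5](\C)[N-:1]C(=O)C(F)(F)F.C[C:2]#[C:9]CC#N>>C[N:4]1[N:5](C)[N:1](C(=O)C(F)(F)F)[C:9](CC#N)=[C:2]1C`

`COC(=O)[N-:1]/[N+:5](C)=[N:4]/C.C[C:2]#[C:9]CC#N>>COC(=O)[N:1]1[N:5](C)[N:4](C)[C:2](C)=[C:9]1CC#N`

One class holds both reactions shown: taken from left to right as drawn, either one is a 1,3-dipolar cycloaddition of an azimine to an alkyne.

The trifluoroacetyl member and the methoxycarbonyl member differ at one spot: the group on N1. In the trifluoroacetyl member, N1 carries a carbonyl carbon that holds a trifluoromethyl group; in the methoxycarbonyl member, that carbonyl carbon holds a methoxy group. Everything else in the two drawings is identical, so I can read both reactions at once. On the left-hand side of each stand two separate molecules. One is the azimine, a chain of three nitrogens, N4, N5 and N1, with a plus charge on N5 and a minus charge on N1. The other is the alkyne, with a methyl group on C2 and a cyanomethyl group on C9. On the right-hand side stands one molecule, a five-membered ring of N4, N5, N1, C9 and C2. Two bonds are new there: N4-C2 and N1-C9. No bond breaks. N4-N5 drops from a double to a single bond, C2-C9 is a triple bond on the left and a double bond on the right, and the charges on N5 and N1 are gone. The changed group sits directly on N1, one of the atoms that takes a new bond, on both sides of the arrow: on the left at the end of the nitrogen chain, on the right on a ring nitrogen between N5 and C9. The trifluoromethyl or methoxy part stands two bonds away from N1, beyond the carbonyl carbon.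

Either member's reaction energy is a difference between the separate, relaxed molecules of the two sides: right-hand side less left-hand side; the structures of reactants and products were optimised once, in the gas phase, and both media use them; two reaction energies within 1.0 kcal/mol of each other are too close to call; otherwise the more negative one is named as the lower; what is compared throughout is the electronic reaction energy at B3LYP-D3(BJ)/def2-SVP.

In the gas phase the reaction energy of the trifluoroacetyl member is -66.5 kcal/mol and that of the methoxycarbonyl member -67.5 kcal/mol; with a difference of 1.0 kcal/mol no lower member is named.

The trifluoroacetyl member has a reaction energy of -57.4 kcal/mol in a conductor-like polarizable continuum model of acetonitrile, the methoxycarbonyl member one of -58.9 kcal/mol: the methoxycarbonyl member is lower in reaction energy by 1.5 kcal/mol.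

The difference, the methoxycarbonyl member's reaction energy less the trifluoroacetyl member's, is itself a reaction energy: that of a formal exchange, the methoxycarbonyl member's reaction run forwards and the trifluoroacetyl member's run backwards.

On going from the gas phase to the conductor-like model of acetonitrile the reaction energy of the trifluoroacetyl member shifts by +9.1 kcal/mol, the one of the methoxycarbonyl member by +8.6 kcal/mol; the difference reads -1.0 kcal/mol in the gas phase and -1.5 kcal/mol in the conductor-like model of acetonitrile and so changes by 0.5 kcal/mol.

In this class, where 570 pairs of 377 reactions are counted, the median sizes are 6.7 kcal/mol for the shift of a reaction energy and 1.4 kcal/mol for the change of a difference; in eight pairs out of ten the change stays at 3.1 kcal/mol or less; ranking is possible in the gas phase for 447 pairs: in the conductor-like model of acetonitrile the ranking comes out the same in 399, opposite in 4, too close to call in 44; this pair is one of the pairs counted for the class.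

Looking ahead to the next pair of this class, take the difference as it stands in the gas phase and use that value in the conductor-like model of acetonitrile: eight pairs out of ten stay within 3.1 kcal/mol; the lower member stays the lower in 399 of 447 pairs that can be ranked; single reaction energies are shifted at least twice as much, 6.7 kcal/mol against 1.4 kcal/mol in the median; whether the continuum model is right in itself, these counts do not say.

In this pair the difference changes by 0.5 kcal/mol, within the rule's 3.1 kcal/mol; in the gas phase no lower member can be named, while in the conductor-like model of acetonitrile the methoxycarbonyl member lies lower.

How often such an estimate holds was counted on some computed cases of the class; for further cases it may hold less often.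

With the geometries unchanged, a better level, ωB97M-V/def2-TZVP, gives gas-phase reaction energies of -63.9 kcal/mol for the trifluoroacetyl member and -66.2 kcal/mol for the methoxycarbonyl member. By those values the methoxycarbonyl member has the lower reaction energy.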